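What changes in the step `C[C@H:6]1[CH2:1]C[C@:8]1(C)[O:2]O>>C[C@H:6]([O:2]O)[C:8]1(C)C[CH2:1]1`, and how high is its barrier? C8-C1 and C6-O2 have to be made, and C6-C1 and C8-O2 have to be broken. A carbon-carbon bond forms, a carbon-oxygen bond forms, a carbon-carbon bond breaks and a carbon-oxygen bond breaks: this pattern the step shares with the other members of its class, steps that start from one molecule, all from two public data sets, all recomputed alike. In the steps of one class the same bonds change and the same ones share an atom; the members have at most 10 non-hydrogen atoms. The reactant is a cyclobutane that carries a hydroperoxy group. Its four-membered ring runs through C6, C1, an unlabelled methylene carbon and C8, and C8 closes it back onto C6. C6 bears a methyl group and one hydrogen, and C1 is a methylene carbon. C8 bears a methyl group and O2, and O2 is joined to a terminal oxygen that holds a hydrogen. The two atoms that exchange partners, C6 and C8, are neighbours in the ring. At the saddle point the reacting atoms C8, C1, C6 and O2 form a ring of four atoms. The product has a new three-membered ring of C8, C1 and the unlabelled methylene carbon, and C8 now bears this ring, its methyl group and C6. C6 now bears the hydroperoxy group through O2, beside its methyl group and its hydrogen. On geometries from B3LYP-D3(BJ)/def2-SVP throughout: electronic energies in the gas phase, with barriers from the minimum at the reactant end of the path. This step's barrier is 84.9 kcal/mol at B3LYP-D3(BJ)/def2-SVP and 88.8 kcal/mol at ωB97M-V/def2-TZVP: it moves by +3.9 kcal/mol. Among the 95 steps of its class computed alike the median move is +4.9 kcal/mol; between +1.5 kcal/mol and +8.1 kcal/mol lie eight of ten: this step lies inside that span. What carries over to a next step computed alike is the barrier at B3LYP-D3(BJ)/def2-SVP plus the class's median, with an allowance of 3.4 kcal/mol, as an estimate of the barrier at ωB97M-V/def2-TZVP: the sum lay that near in eight of ten or more of the steps counted. This step's own two misses: 3.9 kcal/mol with nothing added, 1.0 kcal/mol with the median added (89.8 kcal/mol against 88.8 kcal/mol); the second is within the allowance. This step is itself among the 95 steps counted.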